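`C/[C:6](C1OCCO1)=[S+:1]\[O-:7].CO[C:4]#[CH:3]`

C6-C4 and O7-C3 are the two bonds that have to be made in `C/[C:6](C1OCCO1)=[S+:1]\[O-:7].CO[C:4]#[CH:3]>>CO[C:4]1=[CH:3][O:7][S:1][C@:6]1(C)C1OCCO1`. Two other changes can be read from that drawing: C6-S1 drops to a single bond, and C4-C3, drawn triple in the reactant, is drawn double in the product. S1 and O7 are bonded in `C/[C:6](=[S+:1]\[O-:7])C1OCCO1` and remain bonded in `CO[C:4]1=[CH:3][O:7][S:1][C@:6]1(C)C1OCCO1`, where S1, C6, C4, C3 and O7 make up a five-membered ring.

The present case alters one group. The partner `C/C(=[S+]\[O-])C1OCCO1` is kept, and the alkyne is either `[CH:3]#[C:4]OC`, in the methoxy member, or `[CH:3]#[C:4]C(F)(F)F`, in the trifluoromethyl member. The group stands on C4, an atom that gains a bond in this step. C3, its neighbour in the alkyne, gains a bond as well. Two matters are open. How high is the barrier with each group on C4? And how far has each new bond come at the transition state, given that one of them ends on the carbon that carries the group?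

For the energies, the level is ωB97M-V/def2-TZVP//B3LYP-D3(BJ)/def2-SVP in the gas phase, the energies are given in electronic energy and a barrier is counted from the separated molecules, unless something else is named. With the group on C4 as the one variable, going from the trifluoromethyl member to the methoxy member raises the barrier in electronic energy above the separated molecules at ωB97M-V/def2-TZVP//B3LYP-D3(BJ)/def2-SVP in the gas phase by 4.5 kcal/mol, from 19.8 kcal/mol to 24.3 kcal/mol.

The transition states come next, and for the progress of their bonds, by bond order is meant the Wiberg bond order in the IAO basis, at B3LYP-D3(BJ)/def2-SVP. Overall, the transition state is early in both members. The bond to ask about is C6-C4, which ends on the carbon carrying the group. At this bond, the share of its change in bond order that C6-C4 has made at the transition state of the methoxy member, 35%, is larger than that at the transition state of the trifluoromethyl member, 28%. Then comes O7-C3, which ends on C3, next to that carbon. Within the trifluoromethyl member, at the transition state of the trifluoromethyl member, O7-C3 and C6-C4 are about equally far along. Setting the members side by side, the two members are about the same in the mean share of their change in bond order that the two forming bonds have made, the share of its change in bond order that O7-C3 has made and the synchronicity, all at the transition state.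

What remains is where the step ends, at the ring drawn above. Between the two products, the reaction energy in electronic energy between the separate, relaxed molecules of the two sides at ωB97M-V/def2-TZVP//B3LYP-D3(BJ)/def2-SVP in the gas phase for the trifluoromethyl member, -60.2 kcal/mol, is lower than that for the methoxy member, -56.7 kcal/mol.

A second pair of barriers comes from the geometry's own level: the barrier in electronic energy above the separated molecules at B3LYP-D3(BJ)/def2-SVP in the gas phase for the methoxy member, 13.9 kcal/mol, is higher than that for the trifluoromethyl member, 8.7 kcal/mol.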